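On seeing `C(CCn1c(Sc2sc3[c:6]([Cl:7])cccc3n2)nc2c1ncnc2N)C.[n-:3]1cccn1>>c12sc(Sc3nc4c(ncnc4N)n3CCCC)nc1ccc[c:6]2-[n:3]1cccn1.[Cl-:7]`, the forecaster thought first of how weakly C6 would be primed for attack. What happens here is an attack by an anionic nucleophile at a halogen-bearing aromatic carbon. In the substrate, C6 bears Cl7 and is bonded to the ring-fusion carbon that carries the ring sulfur. A sulfide sulfur links the thiazole ring to a purine that bears a butyl chain and an amino group. The pyrazolide has N3 in its five-membered ring. Two bonds change: C6-N3 forms and C6-Cl7 breaks.

The forecaster reasoned that only the fused thiazole ring could spread negative charge from C6. It thought the ring nitrogen and the sulfide-linked purine could withdraw some electron density. It judged the pyrazolide a rather weak nucleophile because its charge would be shared over two nitrogens and the ring. The forecaster argued that this should raise the barrier. The anion was expected to bind to the substrate beforehand and to give up that binding to reach C6, which should raise the barrier further. The forecaster argued that the large heteroaromatic system should help to disperse charge at the saddle point. It concluded that the weak activation and the weak nucleophile should outweigh this help. The forecaster expected a strong new bond at C6 and a stable chloride. It pictured a fairly central transition state. It expected a clear stretch of C6-Cl7 there. It expected C6-N3 to be nearly formed and somewhat longer than in the product.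

For the energies below, barriers start from the partners' complex, as gas-phase electronic energy, where nothing else is named. OrbMol v2 (a neural network potential) gave both energies and geometries. The calculated step has a 20.3 kcal/mol barrier. The blind forecast of 27.0 kcal/mol for the barrier lay 6.7 kcal/mol too high. The same step comes with a reaction energy of -34.9 kcal/mol between the path's two minima, where the products lie together as one complex. The barrier belongs to one starting conformer.

For the bonds, GFN2-xTB provided charges and Wiberg bond orders. The forming bond appears as C6-N3 at 1.41 Å in the path's last minimum and C6-N3 at 1.91 Å at the saddle. The forecast of 1.85 Å for C6-N3 turned out 0.06 Å too short. This bond carries a bond order of 0.43 for C6-N3. For the chlorine, the saddle point shows a bond order of 0.91 for C6-Cl7. The computed geometries have C6-Cl7 at 1.74 Å at the start of the path and C6-Cl7 at 1.78 Å at the saddle. The guess of 2.10 Å for C6-Cl7 proved 0.32 Å too long. The potential imitates ωB97M-V in def2-TZVPD. To agree with DFT on steps of this kind, the energy of the saddle point was lowered by three tenths of a kcal/mol.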